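How high is the barrier when an amide turns about its carbon-nitrogen bond with a ring on the nitrogen? We start at the whiteboard with the first drawing, `c1(cn2c(n1)cc[c:1](c2)[NH:4][C:6]([c:3]1ccc(-c2ccc(cc2)C(F)(F)F)cc1)=[O:2])C(=O)OCC`, case A, and put the second beside it, `n1(c(=O)[nH]c(=O)[c:9]([NH:12][C:11](=[O:8])[CH2:10]Cl)c1)COC(CO)CO`, case B. Each shows a turn around the bond from carbon to nitrogen of an N-aryl amide. We mark the axis, C6-N4 in case A and C11-N12 in case B, and look at what flanks it. Both drawings share the same core: a carbonyl carbon, a nitrogen with one hydrogen, and a ring carbon on that nitrogen. The differences begin at the neighbouring atoms. In case A, C6 carries C3 of a benzene ring, which bears a second benzene ring with a trifluoromethyl group, and C1 belongs to a fused imidazopyridine with an ethyl ester on its far ring. In case B, C11 carries C10, an open-chain methylene with chlorine on it, and C9 belongs to a uracil ring whose ring nitrogen holds an ether chain ending in alcohol groups. The origin of coordinates and energies is OrbMol v2, which is a neural network potential. We follow case A first. Barriers count from the starting minimum, as gas-phase electronic energy. On the board goes a saddle point 15.1 kcal/mol above the start for case A. One starting conformer of each molecule was followed. C1 and H4 of case A trade places: C1 is on the side of O2 at the start, H4 at the end. C6-N4 of case A moves from 1.37 Å through 1.45 Å in the transition structure to 1.38 Å. A turn about C1-N4 of case A comes with the motion, and a turn about C6-C3 of case A comes with the motion. Counted from the start, the final form of case A is 3.2 kcal/mol higher. OrbMol v2 was fitted to ωB97M-V in def2-TZVPD. Beside it we now write a barrier of 21.5 kcal/mol for case B. The side of O8 of case B is held by C9 at the start and by H12 at the end. C11-N12 of case B reads 1.44 Å at the saddle, against 1.35 Å at the start and 1.38 Å at the end. The group joined through C11-C10 of case B turns as well, and a turn about N12-C9 of case B comes with the motion. Each molecule has a single located saddle point here, and others may exist. The end of case B lies 8.9 kcal/mol above the start. Case B has the higher barrier, 6.4 kcal/mol above that of case A. We step back and run our eyes along both drawings, out past the amide to the ester, the chlorine and the alcohol groups. The molecules differ in more than the groups next to the axis.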